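The bonds to be made and broken can be read off the labels of `CC(C)/[CH:3]=[CH:1]/[CH2:4][B:8]1OCCO1>>CC(C)[C@@H:3]([CH:1]=[CH2:4])[B:8]1OCCO1`: B8-C3 is made and B8-C4 is broken. The two sides are isomers, and each is a cyclic boronic ester of ethylene glycol with one carbon substituent on boron. In each molecule the boron atom belongs to a five-membered ring of boron, two oxygen atoms and two methylene carbons, and that ring is the same on both sides. The step drawn here, read from left to right, is a 1,3-borotropic shift of an allylboron compound. On the left, the carbon chain attached to boron runs from the methylene carbon C4 through C1 to C3. C4 bears two hydrogens and the boron atom, C1 bears one hydrogen and stands between C4 and C3, and C3 bears one hydrogen and an isopropyl group. The double bond lies between C1 and C3, and it is drawn with the isopropyl group and C4 on opposite sides. On the right, boron sits on C3, the carbon that bears the isopropyl group. C3 is now a stereocentre with four different substituents, namely hydrogen, the isopropyl group, boron and C1, and one configuration is drawn. C4 has become a terminal methylene end bearing two hydrogens, and C1 still bears its one hydrogen. Four bonds change across these atoms. B8-C3 forms, and B8-C4 breaks. C4-C1 rises to a double bond, and C1-C3 drops to a single bond. The boron atom thus moves from one end of the three-carbon unit to the other, C1 stays in the middle, and the double bond moves to the opposite side of C1. The remaining connections stay as drawn: the isopropyl group remains on C3, each hydrogen remains on its carbon, and boron keeps both of its ring oxygens. The carbon that receives boron therefore bears the isopropyl group, the carbon that gives boron up bears hydrogens alone, and the central carbon C1 bears one hydrogen on both sides.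
Energies are electronic, at B3LYP-D3(BJ)/def2-SVP in the gas phase, counted from the minimum at the reactant end of the path; how far a bond has come means the share made of its change in Wiberg bond order between the path's two ends. The barrier comes to 41.5 kcal/mol, the reaction energy to +2.2 kcal/mol. The saddle point in numbers: B8-C3 1.82 Å (bond order 0.52) and B8-C4 1.88 Å (bond order 0.49). The 135 steps of its class, computed alike, have a median of 54% for how far the two forming and breaking bonds have come at the saddle point, and eight of ten lie between 49% and 59%; here it is 53% on the mean: this step lies inside that span. Cut in two at their median reaction energy, +4.5 kcal/mol, these steps part so: the less uphill half has its saddle points at a median of 52%, the other half at 54%: 2 points apart, the less uphill half the less far along, but step by step the tie is weak (a correlation of +0.49 between reaction energy and progress; under +0.50): in this class the two halves do not part clearly; this step is of the less uphill half. Taken class by class, 154 classes computed alike: the classes' saddle points lie at a median of 26% in the third with the most downhill median reaction energies (-108.0 kcal/mol to -35.0 kcal/mol), 39% in the middle third, 51% in the third at the uphill end (-10.0 kcal/mol to +38.3 kcal/mol); this step's class, at +4.5 kcal/mol, belongs to the last third; for related steps textbooks know this direction, the more downhill the earlier the saddle point, as the Hammond postulate. In this step's class the bonds have come within 5 points of the class's median in eight of ten or more of the steps: so much to allow for on a next step of the class.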